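`C/[N+:7]([CH2-:4])=[CH:1]\C#N.CC(=O)[C:8]#[CH:6]`

Which bonds have to be made here, and which broken? Keep your eye on C1-C8, C4-C6 and C8-C6 as you read the step: `C/[N+:7]([CH2-:4])=[CH:1]\C#N.CC(=O)[C:8]#[CH:6]>>CC(=O)[C:8]1=[CH:6][CH2:4][N:7](C)[C@@H:1]1C#N`. The step drawn here, read from left to right, is a 1,3-dipolar cycloaddition of an azomethine ylide to an alkyne.

What are the two molecules? On the left you have the ylide, `[CH2-:4]/[N+:7](C)=[CH:1]/C#N`, and you can read it as a chain of three atoms: C4, N7 and C1. C4 is a methylene end with a formal negative charge. N7 bears the formal positive charge and a methyl group, and it is joined to C1 by a double bond. C1 bears one hydrogen and a cyano group. Next to it stands the alkyne, `[CH:6]#[C:8]C(C)=O`. Its C8 and C6 are joined by a triple bond; C8 bears an acetyl group and C6 bears one hydrogen.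

So what has to happen? Two bonds form. C1-C8 joins the cyano-bearing carbon of the ylide to the acetyl-bearing carbon of the alkyne. C4-C6 joins the methylene end to the terminal carbon of the alkyne. C8-C6 drops to a double bond. Does anything break? No bond breaks as drawn.

What do you get? The product, `CC(=O)[C:8]1=[CH:6][CH2:4][N:7](C)[C@@H:1]1C#N`, has a new five-membered ring made of N7, C1, C8, C6 and C4, and it carries no formal charges. The carbon-nitrogen double bond of the ylide is drawn single there. C1 is now a stereocentre, bearing its hydrogen and its cyano group inside a ring that also holds the methyl-bearing N7.

Counted from the complex of the two partners: electronic energies, gas phase, geometries from B3LYP-D3(BJ)/def2-SVP throughout. The two molecules first bind to a complex that lies 8.7 kcal/mol below them at B3LYP-D3(BJ)/def2-SVP; the saddle point lies above that complex and 7.0 kcal/mol below the separated molecules: hence the barriers here count from the complex. The depth of the complex is no sharp number here: in a double-zeta basis close partners borrow each other's basis functions, and that lowers both the complex and the transition state by a few kcal/mol against the separated molecules. The barrier of this step: 1.7 kcal/mol at B3LYP-D3(BJ)/def2-SVP; 2.4 kcal/mol at B3LYP-D3(BJ)/def2-TZVP; the move, +0.7 kcal/mol. In its class, 137 steps computed alike, the same change comes to +0.9 kcal/mol in the median and to between +0.2 kcal/mol and +1.4 kcal/mol in eight of ten: this step lies inside that span. In eight of ten or more of these steps the class's median, added to the barrier at B3LYP-D3(BJ)/def2-SVP, gave the barrier at B3LYP-D3(BJ)/def2-TZVP to within 0.7 kcal/mol: on a next step of the class computed alike allow for that much. On this step itself 1.7 kcal/mol with the median added gives 2.6 kcal/mol, 0.2 kcal/mol from the 2.4 kcal/mol at B3LYP-D3(BJ)/def2-TZVP: within that allowance; taken as it is, the barrier at B3LYP-D3(BJ)/def2-SVP misses that at B3LYP-D3(BJ)/def2-TZVP by 0.7 kcal/mol; this step is one of the 137 steps counted.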